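I start with the drawn structures. The diene is `F/[CH:7]=[CH:8]/[CH:2]=[CH2:3]`. A fluorine sits on C7, and C3 is a plain methylene end. The partner alkene is `CC(=O)/[CH:5]=[CH:9]/C(F)(F)F`. C5 bears the acetyl group, and C9 bears the trifluoromethyl group. C3-C9 forms and C7-C5 forms. C3-C2 drops to a single bond, and so do C8-C7 and C9-C5. C2-C8 rises to a double bond. The product is `CC(=O)[C@H]1[C@H](F)C=CC[C@@H]1C(F)(F)F`, with the acetyl carbon next to the fluorinated carbon. The reacting atoms form a ring of six atoms at the saddle point, and the shape is exo, with the acetyl carbonyl group s-cis to the reacting C9-C5 double bond.

How high is the climb? The forecaster reasoned that the fluorinated diene would be about as nucleophilic as the parent. It reasoned that two withdrawing groups on the alkene should close the frontier gap. The forecaster expected the climb to be kept up by repulsion around the fluorine and the trifluoromethyl group. For the energy released, the forecaster thought of two pi bonds traded for two sigma bonds, and it expected the neighbouring ring substituents to take something away.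

Now I need a convention: energies are given in electronic energy at ωB97M-V/def2-TZVP//B3LYP-D3(BJ)/def2-SVP in the gas phase, unless something else is named, and a barrier is counted from the separated molecules. For this saddle point I get a barrier in electronic energy above the separated molecules at ωB97M-V/def2-TZVP//B3LYP-D3(BJ)/def2-SVP in the gas phase that comes to 12.7 kcal/mol. On the height of the climb, the blind forecast of 19.0 kcal/mol for the barrier in electronic energy above the separated molecules at ωB97M-V/def2-TZVP//B3LYP-D3(BJ)/def2-SVP in the gas phase came out 6.3 kcal/mol too high. The other side of the path ends with a -51.0 kcal/mol reaction energy in electronic energy between the separate, relaxed molecules of the two sides at ωB97M-V/def2-TZVP//B3LYP-D3(BJ)/def2-SVP in the gas phase. The blind forecast of -38.0 kcal/mol for the reaction energy in electronic energy between the separate, relaxed molecules of the two sides at ωB97M-V/def2-TZVP//B3LYP-D3(BJ)/def2-SVP in the gas phase came out 13.0 kcal/mol too high.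

Next I change the kind of energy. With vibrations at absolute zero included, the calculation finds a barrier in electronic energy with zero-point energy above the separated molecules at ωB97M-V/def2-TZVP//B3LYP-D3(BJ)/def2-SVP in the gas phase that comes to 14.6 kcal/mol. The enthalpy of activation is the heat content of the saddle point minus that of the starting point, thermal terms included. Here I note a barrier in enthalpy above the separated molecules at ωB97M-V/def2-TZVP//B3LYP-D3(BJ)/def2-SVP in the gas phase that comes to 13.7 kcal/mol. Then free energy: the same saddle point has a barrier in free energy (harmonic, 1 atm) above the separated molecules at ωB97M-V/def2-TZVP//B3LYP-D3(BJ)/def2-SVP in the gas phase that comes to 28.8 kcal/mol. I treat the low modes differently and arrive at a barrier in free energy (low modes after Grimme, 1 atm) above the separated molecules at ωB97M-V/def2-TZVP//B3LYP-D3(BJ)/def2-SVP in the gas phase that comes to 29.1 kcal/mol. I switch the standard state and read a barrier in free energy (low modes after Grimme, 1 M) above the separated molecules at ωB97M-V/def2-TZVP//B3LYP-D3(BJ)/def2-SVP in the gas phase that comes to 27.2 kcal/mol.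

Last, I move the starting point to the complex, and there stands a barrier in electronic energy above the complex of the two partners at ωB97M-V/def2-TZVP//B3LYP-D3(BJ)/def2-SVP in the gas phase that comes to 15.9 kcal/mol.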